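What sits on the atoms that react? The drawing answers that much, and it is the one thing here that needs no trust: `C[C:2]1=[CH:3][C:8](=O)[C@@:4]1(C)Cl>>C/[C:2]([CH:3]=[C:8]=O)=[C:4](/C)Cl`. On the left stands a four-membered ring of C2, C3, C8 and C4. C8 is the carbonyl carbon and carries the oxygen. C4 is bonded to C8 and to C2, and it carries a methyl group and a chlorine atom. C2 carries the second methyl group. C3 carries one hydrogen and is joined to C2 by the ring's double bond.

On the right the ring is gone. C8-C4 breaks. C8-C3 rises to a double bond, and C8 still carries its oxygen, so C3, C8 and the oxygen make up a cumulated chain. C2-C4 rises to a double bond, with the methyl group and the chlorine atom still on C4. C3-C2 drops to a single bond.

What does a drawing leave open? It leaves open how high the step stands, where its transition state lies, and whether anything sits between the two ends.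

The step drawn here, read from left to right, is an electrocyclic ring opening of a cyclobutenone to a vinylketene.

The forecaster reasoned from the structures alone. It expected no intermediate along the way. It pictured the stretching of C8-C4, the twisting of the termini and the shift of the pi system as one continuous motion through a single transition state. The forecaster reasoned that the chlorine on C4 would rotate outward, away from the forming ketene. That sense of rotation should lower the barrier relative to the parent ring, and the methyl groups should change it little. The forecaster concluded with a single figure for the barrier. It expected a roughly thermoneutral to mildly exothermic reaction, so the transition state should sit near the middle of the path.

Each of those claims needs a number behind it. What is a number here counted from? Barriers are counted from the minimum at the reactant end of the path; unless something else is named they are given in electronic energy, in the gas phase, at B3LYP-D3(BJ)/def2-SVP. And what does a bond order mean in this text? Bond orders are Wiberg bond orders in the IAO basis.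

The bond to watch is C8-C4, the ring bond between the carbonyl carbon and the carbon bearing the chlorine. What length and bond order does it have near the start? 2% into the stretch of the path in which the bonds change, the electronic energy at B3LYP-D3(BJ)/def2-SVP in the gas phase stands at 10.0 kcal/mol above the minimum at the reactant end of the path; C8-C4 is 1.64 Å long (bond order 0.84).

One point gives one place on the path. The next place to look is the top of the climb, the one spot that decides how hard the step is. What has become of C8-C4 at that top? 59% into that stretch the energy stands at 26.7 kcal/mol; C8-C4 is 2.12 Å long (bond order 0.38). The point at 59% of that stretch is not the path's end: its energy stands 25.4 kcal/mol above the minimum at the product end of the path. The calculation gives a reaction energy of 1.3 kcal/mol in electronic energy between the minima at the two ends of the path at B3LYP-D3(BJ)/def2-SVP in the gas phase.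

How high, then, is the step as a whole? The climb comes out as a 26.7 kcal/mol barrier in electronic energy above the minimum at the reactant end of the path at B3LYP-D3(BJ)/def2-SVP in the gas phase. Beside it stands a 29.7 kcal/mol barrier in electronic energy above the minimum at the reactant end of the path at ωB97M-V/def2-TZVP//B3LYP-D3(BJ)/def2-SVP in the gas phase. The blind forecast of 26.0 kcal/mol for the barrier in electronic energy above the minimum at the reactant end of the path at B3LYP-D3(BJ)/def2-SVP in the gas phase came out 0.7 kcal/mol too low, which counts as a hit.

Where along the stretch does that top lie? The transition state comes at 59% of the stretch of the path in which the bonds change. For the breaking bond alone, C8-C4 reaches half of its change at 53% of that stretch. The blind forecast that the transition state would be central does not hold: judged by how far the bond changes have come, the transition state is late.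

And what of the shape of the path, the remaining matter that the drawing left open? The forecast that the path would run in one stage holds: the path has a single stage.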